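`[H]/N=C1/C(=C)[C@@:3]2(C)[CH-:2][N@@H+:8]12`

One bond has to go: N8-C3 breaks. On the drawing, C3-C2 then rises to a double bond. These are the changes that take `[H]/N=C1/C(=C)[C@@:3]2(C)[CH-:2][N@@H+:8]12` to `[H]/N=C1/C(=C)[C:3](C)=[CH:2][NH:8]1`.

Look at the starting material as drawn. N8, C2 and C3 make a three-membered ring, fused to a four-membered ring that holds N8, C3, the imine carbon and the carbon that bears the exocyclic methylene group. N8 carries a formal positive charge and one hydrogen; C2 carries a formal negative charge and one hydrogen; C3 carries the methyl group. Once the shared bond of the two rings is gone, C2 is left as a bridge between N8 and C3, so the product is a five-membered ring with no formal charges. The imine and the methylene group are drawn unchanged on both sides. At the saddle point the reacting atoms form a ring of three atoms, namely N8, C2 and C3.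

The geometries of the saddle point and of the minima on both sides were optimised at B3LYP-D3(BJ)/def2-SVP in the gas phase; the other levels are single points on these structures. How high is the climb to open this ring? How much energy does the step set free? How much does the barrier move when the level changes?

A word on bookkeeping comes ahead of the energies: barriers are counted from the minimum at the reactant end of the path; unless something else is named they are given in electronic energy, in the gas phase, at B3LYP-D3(BJ)/def2-SVP.

As for the climb, keeping the structures of the saddle point and of the minima on both sides as B3LYP-D3(BJ)/def2-SVP gave them, the barrier in electronic energy above the minimum at the reactant end of the path in the gas phase is 5.1 kcal/mol at B3LYP-D3(BJ)/def2-SVP, 7.2 kcal/mol at M06-2X/def2-TZVP and 6.5 kcal/mol at ωB97M-V/def2-TZVP.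

Now the reaction energies, in the same order of levels. For the geometry's own level the calculation finds a reaction energy of -105.2 kcal/mol in electronic energy between the minima at the two ends of the path at B3LYP-D3(BJ)/def2-SVP in the gas phase. Next comes a reaction energy of -99.4 kcal/mol in electronic energy between the minima at the two ends of the path at M06-2X/def2-TZVP//B3LYP-D3(BJ)/def2-SVP in the gas phase. The third value is a reaction energy of -97.1 kcal/mol in electronic energy between the minima at the two ends of the path at ωB97M-V/def2-TZVP//B3LYP-D3(BJ)/def2-SVP in the gas phase.

That leaves the shifts of the barrier. Set against B3LYP-D3(BJ)/def2-SVP, M06-2X/def2-TZVP//B3LYP-D3(BJ)/def2-SVP raises the barrier, counted from the minimum at the reactant end of the path, by 2.1 kcal/mol, both in electronic energy in the gas phase. Set against B3LYP-D3(BJ)/def2-SVP, ωB97M-V/def2-TZVP//B3LYP-D3(BJ)/def2-SVP raises the barrier, counted from the minimum at the reactant end of the path, by 1.4 kcal/mol, both in electronic energy in the gas phase.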